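The isobutyl member: `CC(C)C/[CH:5]=[CH:1]\[O:9][CH2:7]/[CH:8]=[CH:2]/C>>CC(C)C[C@@H:5]([C@H:2](C)[CH:8]=[CH2:7])[CH:1]=[O:9]`. The cyclopropyl member: `C/[CH:2]=[CH:8]/[CH2:7][O:9]/[CH:1]=[CH:5]\C1CC1>>C[C@H:2]([CH:8]=[CH2:7])[C@H:5](C1CC1)[CH:1]=[O:9]`.

One class holds both reactions shown: taken from left to right as drawn, either one is a Claisen-type [3,3]-sigmatropic rearrangement of an allyl vinyl or allyl aryl ether, sulfide or amine.

Common to the isobutyl member and the cyclopropyl member: one chain of six atoms on the left-hand side, in the order C5, C1, O9, C7, C8, C2. C5 is double-bonded to C1, C8 is double-bonded to C2, and O9 is the ether oxygen between C1 and C7. C2 carries a methyl group. On the right-hand side each member is an open-chain aldehyde: C1 is the carbonyl carbon, with O9 as its oxygen, and C8 and C7 make up a terminal vinyl group on C2.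

What's new on the right: the bond C5-C2. What's gone: O9-C7. C1-O9 rises to a double bond, and so does C7-C8. C5-C1 drops to a single bond, as does C8-C2.

The one changed group: the isobutyl member has an isobutyl group where the cyclopropyl member has a cyclopropyl group. On the left-hand side it sits on C5, an end of the chain and an atom whose bonds change. On the right-hand side it is still on C5, which is now bonded to C1 and C2.

The level B3LYP-D3(BJ)/def2-SVP and electronic energy are common to the four reaction energies; in the solvent model no structure is relaxed again: reactants and products stand as optimised in the gas phase; which member has the lower, that is the more negative, reaction energy is said only for differences above 1.0 kcal/mol; a reaction energy is, for both members, the difference between the reactant and the product, each at its lowest located minimum, left-hand side subtracted from right-hand side.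

The isobutyl member has a reaction energy of -12.3 kcal/mol in the gas phase, the cyclopropyl member one of -13.4 kcal/mol: a difference of 1.1 kcal/mol, and the cyclopropyl member lies lower.

Taken in a conductor-like polarizable continuum model of toluene, the reaction energy is -12.8 kcal/mol in the isobutyl member's case and -13.8 kcal/mol in the cyclopropyl member's: a difference of 1.0 kcal/mol, too close to call.

The cyclopropyl member's reaction energy less the isobutyl member's equals the energy of an exchange on paper, in which the cyclopropyl member's reaction runs forwards and the isobutyl member's backwards.

The step from the gas phase to the conductor-like model of toluene changes the reaction energy of the isobutyl member by -0.5 kcal/mol and that of the cyclopropyl member by -0.4 kcal/mol; the difference was -1.1 kcal/mol and becomes -1.0 kcal/mol: a change of 0.1 kcal/mol.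

The count for this class covers 1,477 pairs built from 1,515 reactions: a reaction energy shifts by 0.6 kcal/mol in the median, a difference by 0.3 kcal/mol (sizes only); eight in ten differences change by 0.6 kcal/mol at most; a lower member can be named in the gas phase in 1,083 pairs: in the conductor-like model of toluene the same member is lower in 1,015, the other in none, and the call is too close in 68; that count includes this pair.

If the pair is a new one of this class, no correction is applied: the difference in the gas phase is taken over in the conductor-like model of toluene, and eight times out of ten that misses by 0.6 kcal/mol or less; of the 1,083 ranked pairs the ranking survives in 1,015; one reaction energy alone shifts by 0.6 kcal/mol in the median, at least double the 0.3 kcal/mol of a difference; whether the continuum model is right in itself, these counts do not say.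

In this pair the difference changes by 0.1 kcal/mol, within the rule's 0.6 kcal/mol; the ranking that can be given in the gas phase, with the cyclopropyl member lower, is too close to call in the conductor-like model of toluene.

How often such an estimate holds was counted on some computed cases of the class; for further cases it may hold less often.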